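`COC(=O)[C:8]1=[CH:7][O:4][C:6]1(C)C`

What does the group on C8 do to the barrier and the transition state of this step, when it is methoxycarbonyl in one member and trifluoroacetyl in the other? As drawn for the methoxycarbonyl member, `COC(=O)[C:8]1=[CH:7][O:4][C:6]1(C)C>>COC(=O)[C:8]([CH:7]=[O:4])=[C:6](C)C`, O4-C6 breaks and no bond forms between atoms that were apart. Of the remaining bonds in the ring, O4-C7 rises to a double bond, C8-C6 rises to a double bond and C7-C8 drops to a single bond. The reactant is a four-membered ring holding one oxygen, and the product is open-chain. In the product, C7 carries O4 as a carbonyl oxygen, and C6, with its two methyl groups, is doubly bonded to C8.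

The trifluoroacetyl member, `C[C:6]1(C)[O:4][CH:7]=[C:8]1C(=O)C(F)(F)F>>C[C:6](C)=[C:8](C(=O)C(F)(F)F)[CH:7]=[O:4]`, carries the same labels on the same atoms. Only the group on C8 differs: both groups join C8 through a carbonyl carbon, and beyond that carbon one has a methoxy oxygen and the other a trifluoromethyl group. C8 is neither end of O4-C6. It is bonded to C6, one end of that bond, and it is itself an end of C8-C6 and of C7-C8. So the change sits next to the bond that breaks, on an atom whose own bonds change order.

Three questions stay open. How high is the barrier in each member? How far has O4-C6 come at each transition state, and what charge sits on its two end atoms? Where does each step end?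

The energies come in with the barrier. Energies are given in electronic energy at ωB97M-V/def2-TZVP//B3LYP-D3(BJ)/def2-SVP in the gas phase, unless something else is named, and a barrier is counted from the reactant at its lowest located minimum. In the calculation, going from the trifluoroacetyl member to the methoxycarbonyl member raises the barrier in electronic energy above the reactant at its lowest located minimum at ωB97M-V/def2-TZVP//B3LYP-D3(BJ)/def2-SVP in the gas phase by 1.3 kcal/mol, from 22.4 kcal/mol to 23.7 kcal/mol.

Now to each saddle point, taking the bond that breaks, O4-C6, and then the path as a whole. Charges are IAO charges and bond orders are Wiberg bond orders in the IAO basis, at B3LYP-D3(BJ)/def2-SVP. At O4-C6 and its two end atoms, the two members are about the same in the share of its change in bond order that O4-C6 has made, the charge on O4 and the charge on C6, all at the transition state. Along the path, the transition state is late in both members.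

For the end of the step, the reaction energy in electronic energy between the reactant and the product, each at its lowest located minimum at ωB97M-V/def2-TZVP//B3LYP-D3(BJ)/def2-SVP in the gas phase for the methoxycarbonyl member, -14.8 kcal/mol, is lower than that for the trifluoroacetyl member, -10.4 kcal/mol. The geometry's own level gives a second view of the barriers: the barrier in electronic energy above the reactant at its lowest located minimum at B3LYP-D3(BJ)/def2-SVP in the gas phase for the methoxycarbonyl member, 20.1 kcal/mol, is higher than that for the trifluoroacetyl member, 18.9 kcal/mol.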